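Amino groups sit on both reacting carbons in `[H]/[N:7]=[C:3](/C)N.N/[N:5]=[CH:1]/N>>C[C:3]1(N)[NH:7][CH:1](N)[N:5]1N`. One molecule, `[H]/[N:7]=[C:3](/C)N`, is acetamidine: C3 carries a methyl group and an amino group and is double-bonded to N7, which carries one hydrogen. As drawn, that hydrogen stands trans to the methyl group across the double bond. The other molecule, `N/[CH:1]=[N:5]/N`, has one hydrogen and an amino group on C1, which is double-bonded to N5, and N5 carries an amino group of its own. The two amino groups of this molecule are drawn trans across its double bond, and the one on N5 places a nitrogen-nitrogen single bond directly next to a reacting atom. By its class are meant the steps of two public data sets, computed anew, that share its pattern of bonds formed, broken and changed in order between the same elements. Each molecule brings one carbon-nitrogen double bond to the step, and the carbon of each meets the doubly bonded nitrogen of the other. Two bonds form: C3-N5 forms between the acetamidine carbon and the nitrogen of its partner, and N7-C1 forms between the acetamidine nitrogen and the carbon of its partner. C3-N7 drops to a single bond, and C1-N5 drops to a single bond. No bond breaks outright, and no hydrogen moves from one atom to another. At the saddle point the reacting atoms form a ring of four atoms. What is new in `C[C:3]1(N)[NH:7][CH:1](N)[N:5]1N` is a saturated four-membered ring, in which C3 bears the methyl and amino groups, N7 a hydrogen, C1 a hydrogen and an amino group, and N5 an amino group. The drawing specifies no configuration at C3 or C1. Geometries from B3LYP-D3(BJ)/def2-SVP; on them electronic energies in the gas phase, barriers from the separated molecules. At B3LYP/def2-SVP this step's barrier is 48.0 kcal/mol, at B3LYP-D3(BJ)/def2-SVP 40.5 kcal/mol: a move by -7.5 kcal/mol. Over 31 steps of the class, computed alike, that change has a median of -6.5 kcal/mol; its middle eight tenths run from -6.9 kcal/mol to -5.5 kcal/mol: this step lies under the lower end of that span. The barrier at B3LYP/def2-SVP with the class's median added came within 1.0 kcal/mol of the barrier at B3LYP-D3(BJ)/def2-SVP in eight of ten or more of these steps: allow for as much on a next step of the class. This step's own sum, 41.5 kcal/mol, misses its barrier at B3LYP-D3(BJ)/def2-SVP by 1.0 kcal/mol: within the allowance; that allowance is the span's longer side: a step can lie beyond the nearer end of the span and within the allowance; with nothing added the two barriers lie 7.5 kcal/mol apart; this step is one of the 31 steps counted.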